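Start with what the forecaster had in front of it: the drawn structures, the bonds that change, the level, the medium and what was asked. It had no number from the calculation. You get the same view of the step: `[CH:3](/CCC(CCC)([N+]([O-])=O)CCC)=[N:2]\c1ccc(cc1)F.[C:11]1(CCCC[CH:7]=1)[N:1]1[C@@H](CCC1)[C:5]([OH:8])=O>>C1CC/[C:11](=[N+:1]2/CCC[C@H]2[C:5]([O-:8])=O)[C@H:7]([C@@H:3]([NH:2]c2ccc(cc2)F)CCC([N+](=O)[O-])(CCC)CCC)C1`.

The step is an addition of a proline enamine to an imine.

What can you read off the drawing? On the left, C3 is doubly bonded to N2, and N2 bears the fluorophenyl ring. In the other molecule, N1 is bonded to C11, and C11 is doubly bonded to C7. The proline ring has five atoms and the carbocycle has six. The acid group on the proline ring holds C5, O8 and H8. Which bonds change as drawn? C3-C7 forms, N2-H8 forms and H8-O8 breaks. In the product, C11-C7 has dropped to a single bond, N1-C11 has risen to a double bond and C3-N2 has dropped to a single bond. N1 carries a positive formal charge there, and O8 carries a negative one.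

So how did the forecaster reason? It pictured C7 attacking C3 while the acid passed H8 to N2. The forecaster argued that charge separation would be costly in the gas phase. It reasoned that the transferring proton would keep this cost tolerable. The forecaster judged N2 to be considerably more basic than O8. H8 should therefore sit nearer to N2 than to O8 at the transition state.

And the carbon-carbon contact? The forecaster judged C3 a moderate electrophile. It expected little effect from the remote nitro group. It reasoned that the enamine would be a strong donor. The forecaster argued that the product would be not especially favourable. C3-C7 should therefore be long but substantial at the saddle point.

For the barrier, the forecaster expected an electronic energy only modestly above the separated partners. It thought that attraction between the two large fragments would offset much of the intrinsic cost. It expected the joining of two molecules to add a large cost in free energy. The forecaster reasoned that these two items would give the barrier.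

Now turn to the calculation. Behind the coordinates and energies stands OrbMol v2 (a neural network potential). The zero is the separated molecules, in gas-phase free energy (298 K and 1 atm, low modes treated after Grimme).

How high is the step? The calculation arrives at a barrier that comes to 21.2 kcal/mol. The blind guess of 18.0 kcal/mol for the barrier lies 3.2 kcal/mol under the calculated value. The barrier rests on one starting conformer.

For the step as a whole, you get a reaction energy of 7.7 kcal/mol between the separated, relaxed molecules of the two sides.

Now look at the transition state itself. The bond orders are Wiberg's, taken from GFN2-xTB. The enamine unit shows a bond order of 1.38 for C11-C7 in the transition state and a bond order of 1.36 for N1-C11. On the imine and the acid group you find a bond order of 1.39 for C3-N2 and a bond order of 1.43 for O8-C5.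

What about the acid's proton? The reactant has H8-O8 at 0.98 Å at the reactant end of the path, and the saddle point has H8-O8 at 1.65 Å at the saddle point. That contact carries a bond order of 0.09 for H8-O8.

Next, the carbon-carbon contact. Its strength in the computed structure is a bond order of 0.34 for C3-C7. The product has a C3-C7 separation of 1.58 Å at the product end, and the saddle point has C3-C7 at 2.24 Å in the transition structure. The guess of 2.05 Å for C3-C7 is 0.19 Å shorter than the calculated value.

Finally, where does the proton land? The nitrogen contact carries a bond order of 0.81 for N2-H8. The product has N2-H8 measuring 1.02 Å at the product end of the path, and the saddle point has N2-H8 of length 1.05 Å in the transition state. The forecast of 1.20 Å for N2-H8 is 0.15 Å longer than the calculated value. The potential imitates ωB97M-V with def2-TZVPD. The energy of the saddle point was lowered by three tenths of a kcal/mol, a shift fitted to DFT on related steps.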